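`COC(=O)[C:7]1=[C:9](c2ccccn2)[C@H:8]2O[C@@H:5]1[CH:1]=[CH:6]2`

The bonds at stake are C8-C6 and C5-C1, and the reaction as drawn holds them: `COC(=O)[C:7]1=[C:9](c2ccccn2)[C@H:8]2O[C@@H:5]1[CH:1]=[CH:6]2>>COC(=O)[c:7]1[c:9](-c2ccccn2)[cH:8]o[cH:5]1.[CH:6]#[CH:1]`. As drawn, from left to right, this step is a retro-Diels-Alder loss of an alkyne from a 7-oxanorbornadiene to a furan.

What is the molecule on the left? It is `COC(=O)[C:7]1=[C:9](c2ccccn2)[C@@H:8]2[CH:6]=[CH:1][C@H:5]1O2`. Six carbons form its ring, and one oxygen bridges two of them. C5 and C8 are the carbons that carry this oxygen. Two links of two carbons each run between them. In one, C5 is bonded to C1, C1 is double-bonded to C6, and C6 is bonded to C8. In the other, C5 is bonded to C7, C7 is double-bonded to C9, and C9 is bonded to C8.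

What stands on the right? There are two molecules. One is the furan `COC(=O)c1cocc1-c1ccccn1`, with a ring of five atoms: one oxygen and four carbons. The other is acetylene, `[CH:6]#[CH:1]`, which holds C1 and C6.

Which bonds change? C8-C6 breaks and C5-C1 breaks. No pair of atoms that is unbonded on the left is bonded on the right. The new bonds of the product side lie between atoms that are already joined. C1-C6 rises to a triple bond. In a Kekulé drawing of the furan, C8-C9 rises to a double bond and C7-C5 rises to a double bond, while C9-C7 drops to a single bond.

What stands on the reacting atoms? C7 carries the methyl ester group, bonded through its carbonyl carbon. C9 carries a pyridine ring, bonded through the carbon next to the ring nitrogen. C5, C8, C1 and C6 each carry one hydrogen.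

All energies are electronic energies in the gas phase; by reaction energy is meant the difference between the separate, relaxed molecules of the two sides; both levels are run on one set of geometries, from B3LYP-D3(BJ)/def2-SVP. At B3LYP/def2-SVP this step's reaction energy is 13.1 kcal/mol; at B3LYP-D3(BJ)/def2-SVP it is 19.2 kcal/mol; the shift is +6.1 kcal/mol. In this class, with 242 steps counted, the shift has its median at +7.0 kcal/mol; +5.5 kcal/mol to +10.2 kcal/mol holds eight of ten; this step is among those counted and lies inside that span. As to a further step of the class, the class's rule gives its reaction energy at B3LYP-D3(BJ)/def2-SVP as the one at B3LYP/def2-SVP plus 7.0 kcal/mol, allowing 3.2 kcal/mol, as far as that span reaches from the median; what the margin covers is the shift's spread among the counted steps, not the error of either level. On this step: 13.1 kcal/mol plus 7.0 kcal/mol gives 20.1 kcal/mol, where B3LYP-D3(BJ)/def2-SVP gives 19.2 kcal/mol, a gap of 0.9 kcal/mol, inside the margin.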